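Look at the bonds in `C[CH:7]=[C:2]=O.CN(C)c1ccc([CH:1]=[O:9])cc1>>CN(C)c1ccc([C@@H:1]2[C@@H:7](C)[C:2](=O)[O:9]2)cc1`: C7-C1 forms, C2-O9 forms, C7-C2 drops to a single bond and C1-O9 drops to a single bond. As drawn, from left to right, this step is a [2+2] cycloaddition of a ketene with a carbonyl compound to a beta-lactone.

What are you starting from? On the left stands `C[CH:7]=[C:2]=O`, a chain of three carbons ending in an oxygen. C7 carries a methyl group and one hydrogen, and it is doubly bonded to C2. C2 carries another double bond, to an oxygen with no label, and it bears no hydrogen. Beside it stands `CN(C)c1ccc([CH:1]=[O:9])cc1`, an aldehyde. C1 carries one hydrogen and a benzene ring, and it is doubly bonded to O9, which has no other neighbour. A dimethylamino group sits on that ring, para to C1.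

Which atoms meet? C7, the carbon with the methyl group, joins C1, the aldehyde carbon. C2, the carbon in the middle of the ketene unit, joins O9. Does any pair of atoms come apart? No: C7 and C2 stay bonded, and so do C1 and O9.

And what is new in `CN(C)c1ccc([C@@H:1]2[C@@H:7](C)[C:2](=O)[O:9]2)cc1`? A four-membered ring runs through C1, C7, C2 and O9. C1 now bears its hydrogen and the benzene ring, C7 bears its hydrogen and the methyl group, and each of these two carbons is drawn as a stereocentre. C2 bears its unlabelled oxygen as a carbonyl group outside the ring.

Counted from the separated molecules: electronic energies, gas phase, geometries from B3LYP-D3(BJ)/def2-SVP throughout. +0.3 kcal/mol: by so much this step's barrier moves from M06-2X/def2-TZVP, 19.7 kcal/mol, to ωB97M-V/def2-TZVP, 20.0 kcal/mol. The class's own record, 357 steps computed alike: a median move of -0.9 kcal/mol, eight of ten from -1.3 kcal/mol to 0.0 kcal/mol: this step lies over the upper end of that span. In eight of ten or more of these steps the class's median, added to the barrier at M06-2X/def2-TZVP, gave the barrier at ωB97M-V/def2-TZVP to within 0.9 kcal/mol: on a next step of the class computed alike allow for that much. Held against this step: the sum, 18.8 kcal/mol, lies 1.2 kcal/mol from the barrier at ωB97M-V/def2-TZVP, 20.0 kcal/mol: outside the allowance.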